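Reading the groups straight off the drawing of `c1ccc(/[CH:8]=[CH:4]\[CH2:9][SiH3:1])cc1`. C8 carries the phenyl ring and one hydrogen. C4 carries one hydrogen and is joined to C8 by the double bond. C9 is a methylene carbon bonded to C4, and it carries the silyl group: silicon Si1 with its three hydrogens. As drawn, the phenyl ring and C9 stand on the same side of the double bond. So the chain reads phenyl ring, C8, C4, C9, silicon: three carbons in a row, with the ring at one end and the silicon at the other.

Now the other side of the arrow, `c1ccc([C@H:8]([SiH3:1])[CH:4]=[CH2:9])cc1`. Here Si1 stands on C8, which holds four different groups: the phenyl ring, the silyl group, a hydrogen and the vinyl group made up of C4 and C9. C9 is a terminal methylene carbon with two hydrogens and nothing else besides C4. The reactant has no stereocentre; the product has one at C8, drawn as a single configuration.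

What has to happen to get from one to the other? Note for later: the two structures are isomers, and nothing comes in or goes out. Counting hydrogens carbon by carbon, each one stays where it started: one on C8, one on C4, two on C9, three on silicon. The only things that change place are the silyl group and the double bond. Silicon starts on C9 and ends on C8, across C4, and one silicon-carbon bond is traded for another. The double bond starts next to the phenyl ring and ends at the other end of the chain, so in the product C8 stands between the ring and the double bond.

How high is the saddle point between these two structures?

Energies are electronic, at B3LYP-D3(BJ)/def2-SVP; the barrier is counted from the minimum at the reactant end of the path; each number in a solvent rests on single points at the gas-phase geometries and is set against the gas phase; 0.5 kcal/mol or less counts as about the same. The calculation gives a barrier of 47.4 kcal/mol in the gas phase. With the conductor-like model, acetonitrile lowers the barrier by 0.9 kcal/mol; toluene lowers it by 0.5 kcal/mol: the second counts as about the same as in the gas phase. With SMD, acetonitrile lowers the barrier by 0.5 kcal/mol; toluene raises it by 0.3 kcal/mol: both count as about the same as in the gas phase. Between the conductor-like model and SMD the barrier differs most for toluene: by 0.8 kcal/mol, SMD's being the higher. By charge is meant the IAO charge. The labelled atoms are silicon Si1 and the chain carbons C8, C4 and C9: Si1-C8 forms, Si1-C9 breaks, C9-C4 rises to a double bond and C4-C8 drops to a single bond. The labelled atoms bear 0.18 e more charge, whatever its sign, at the transition state than at the reactant end of the path. In every 100 steps computed alike whose labelled atoms bear over 0.10 e more charge, signs aside, at the transition state, acetonitrile in the conductor-like model lowers the barrier in 62, raises it in 17 and leaves it about the same in 21: this step belongs to the 62 with the lower barrier; in SMD acetonitrile leaves this step's barrier about the same.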